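`N#CC[N:8]=[N+:6]=[N-:7].CC(C)(C)[CH:4]=[CH2:3]`

How do the bonds N8-C3, N7-C4, N8-N6 and C3-C4 change in `N#CC[N:8]=[N+:6]=[N-:7].CC(C)(C)[CH:4]=[CH2:3]>>CC(C)(C)[C@H:4]1[N:7]=[N:6][N:8](CC#N)[CH2:3]1`? The step drawn here, read from left to right, is a 1,3-dipolar cycloaddition of an azide to an alkene. Two new bonds must be made: N8-C3 and N7-C4. Two drawn double bonds give way to them: N8-N6 drops to a single bond, and C3-C4 drops to a single bond. No atom leaves either molecule, and every atom of both reactants ends up in the product. The azide `N#CC[N:8]=[N+:6]=[N-:7]` is a chain of three nitrogens. N8 stands at one end of the chain and carries a methylene group, which in turn carries the cyano group. N6 is in the middle with a formal positive charge, and N7 stands at the open end with a formal negative charge and no substituent. The alkene `CC(C)(C)[CH:4]=[CH2:3]` has a terminal double bond. C3 is its methylene end and bears two hydrogens. C4 bears one hydrogen and a tert-butyl group. No bond of the cyano group or of the tert-butyl group changes. The product `CC(C)(C)[C@H:4]1[N:7]=[N:6][N:8](CC#N)[CH2:3]1` has one new five-membered ring, made of N8, N6, N7, C4 and C3. N8 now bears N6, C3 and the cyanomethyl group. C4 now bears N7, C3, its hydrogen and the tert-butyl group, and it is a stereocentre drawn in one configuration. The formal charges are gone, and N6 and N7 are joined by a double bond as drawn. Both barriers are electronic energies in the gas phase, counted from the separated molecules, on geometries from B3LYP-D3(BJ)/def2-SVP. Between M06-2X/def2-TZVP and ωB97M-V/def2-TZVP this step's barrier moves by -2.5 kcal/mol: from 21.1 kcal/mol to 18.6 kcal/mol. Among the 443 steps of its class computed alike the median move is -2.4 kcal/mol; between -2.7 kcal/mol and -1.9 kcal/mol lie eight of ten: this step lies inside that span. For a next step of this class computed alike: add the class's median to the barrier at M06-2X/def2-TZVP and allow for 0.5 kcal/mol: so near the sum came to the barrier at ωB97M-V/def2-TZVP in eight of ten or more of these steps. This step's own sum, 18.7 kcal/mol, misses its barrier at ωB97M-V/def2-TZVP by 0.1 kcal/mol: within the allowance.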